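`N#C[C:6]#[N+:7][O-:3].COC(=O)[CH:9]=[C:1](C)C`

The ring of atoms in which the bonds change has five members at the saddle point of this step, with C6, N7 and O3 from one molecule and C9 and C1 from the other: `N#C[C:6]#[N+:7][O-:3].COC(=O)[CH:9]=[C:1](C)C>>COC(=O)[C@@H:9]1[C:6](C#N)=[N:7][O:3][C:1]1(C)C`. As drawn, from left to right, this step is a 1,3-dipolar cycloaddition of a nitrile oxide to an alkene. The nitrile oxide `N#C[C:6]#[N+:7][O-:3]` has five heavy atoms. Its C6 carries a cyano group and is joined by a triple bond to N7, and N7 is joined to O3. N7 bears a formal positive charge and O3 a formal negative charge, and the molecule as a whole is neutral. The alkene `COC(=O)[CH:9]=[C:1](C)C` has its double bond between C9 and C1. The two ends of that bond are different: C9 carries one hydrogen and a methyl ester group, while C1 carries two methyl groups and no hydrogen. Two bonds form between the molecules. C6-C9 joins the carbon of the nitrile oxide to the alkene carbon that bears the ester group, and O3-C1 joins the oxygen to the alkene carbon that bears the two methyl groups. In the same step, C9-C1 drops to a single bond and C6-N7 goes from a triple to a double bond. The formal charges on N7 and O3 are gone. The cyano group, the ester group and the two methyl groups stay on their atoms as drawn. The product `COC(=O)[C@@H:9]1[C:6](C#N)=[N:7][O:3][C:1]1(C)C` is new in its ring of C6, N7, O3, C1 and C9, which has no formal charge anywhere; C9 now bears four different substituents and is drawn as a stereocentre of one configuration. Both barriers count from the separated molecules, at B3LYP-D3(BJ)/def2-SVP in the gas phase, with geometries and harmonic frequencies of that level; in this class two molecules meet at the saddle point. The energy that vibrations keep at absolute zero, the zero-point energy, differs between starting point and saddle point: that difference is added. In electronic energy 8.2 kcal/mol, with zero-point energy 8.2 kcal/mol: this reaction's correction comes to 0.0 kcal/mol. 1,460 reactions of the class are counted: their median correction is +0.8 kcal/mol, and four of five run from +0.2 kcal/mol to +1.2 kcal/mol. Among these reactions a correction of +0.8 kcal/mol brought the electronic barrier to the one with zero-point energy, within a margin of 0.6 kcal/mol, in at least four cases in five. Here: 9.0 kcal/mol by the sum, 8.2 kcal/mol by the calculation: 0.8 kcal/mol apart, outside the margin.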